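`Fc1ccccc1[C:5]#[N+:7][O-:1].COC[C:9]#[CH:4]`

Start with the ring of five atoms in which the bonds change: C5, N7 and O1 come from one partner, C4 and C9 from the other. The whole step, with those labels on it, is this: `Fc1ccccc1[C:5]#[N+:7][O-:1].COC[C:9]#[CH:4]>>COC[c:9]1[o:1][n:7][c:5](-c2ccccc2F)[cH:4]1`. As drawn, from left to right, this step is a 1,3-dipolar cycloaddition of a nitrile oxide to an alkyne.

Read the drawing as you would any reaction scheme. On the left, `[O-:1][N+:7]#[C:5]c1ccccc1F` carries the fluorinated benzene ring on C5. C5 is triple-bonded to N7, N7 bears the formal plus charge, and O1, bonded to N7, bears the formal minus charge. The other partner, `[CH:4]#[C:9]COC`, is a chain in which C4 is the end carbon of the triple bond and holds a hydrogen, while C9 is the inner carbon and carries the methoxymethyl group. Two bonds form, C5-C4 and O1-C9, and each joins one partner to the other. That closes the ring. In `COC[c:9]1[cH:4][c:5](-c2ccccc2F)[n:7][o:1]1`, O1 stands between N7 and C9, C4 stands between C5 and C9, the fluorinated benzene ring stays on C5 and the methoxymethyl group stays on C9. The ring holds three carbons, one nitrogen and one oxygen. C5-N7, C4-C9 and N7-O1 lie in that ring as well. The drawing leaves three things open: how high the climb is, where its top lies, and how far the bonds have come there.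

Now to the calculation. By bond order is meant the Wiberg bond order in the IAO basis, by charge the IAO charge. The level is B3LYP-D3(BJ)/def2-SVP in the gas phase and the energies are given in electronic energy, unless something else is named; a barrier is counted from the complex of the two partners. Along the path the bonds change in one stage.

Look at the gap between C5 and C4 and the gap between O1 and C9, the two places where a new bond must appear: at 2% of the stretch of the path in which the bonds change the electronic energy at B3LYP-D3(BJ)/def2-SVP in the gas phase is 10.6 kcal/mol above the complex of the two partners, with C5-C4 at 2.49 Å (bond order 0.07), O1-C9 at 2.56 Å (0.06).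

How high is the climb? The calculation gives a barrier of 14.7 kcal/mol above the complex of the two partners, in electronic energy at B3LYP-D3(BJ)/def2-SVP in the gas phase. Beside it stands a barrier of 17.1 kcal/mol above the complex of the two partners, in electronic energy at ωB97M-V/def2-TZVP//B3LYP-D3(BJ)/def2-SVP in the gas phase.

Where on the way does the top lie? The transition state lies at 23% of the stretch of the path in which the bonds change. How far have the bond changes come at the transition state? Judged by how far the bond changes have come at the transition state, 19% on average (under 40% early, over 60% late), the transition state is early; the per cent of the stretch says where it lies on the way, which is another measure.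

C5 and O1 are the atoms to look at again, with C4 and C9 opposite them. Where do C5-C4 and O1-C9 stand one point further on? At 24% of the stretch of the path in which the bonds change the electronic energy at B3LYP-D3(BJ)/def2-SVP in the gas phase is 14.7 kcal/mol above the complex of the two partners, with C5-C4 at 2.18 Å (bond order 0.29), O1-C9 at 2.36 Å (0.19). At 24% of that stretch the path is not yet at its end: the energy there lies 89.4 kcal/mol above the minimum at the product end of the path. The step has a reaction energy between the minima at the two ends of the path, in electronic energy at B3LYP-D3(BJ)/def2-SVP in the gas phase that comes to -74.7 kcal/mol.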